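How high is the barrier of the step `COC(=O)[C:9](C)=[N+:7]=[N-:4].C[C:8](C)=[S:5]>>COC(=O)[C@@:9]1(C)[N:7]=[N:4][C:8](C)(C)[S:5]1`, and what exactly does that number describe? On the left, C9 carries a methyl group and an ester group and is bonded to N7. N7 bears a formal positive charge, and N4, at the end of the chain, bears a formal negative charge. In the partner, C8 carries two methyl groups and is double-bonded to S5. Two bonds form, C9-S5 and N4-C8. C9-N7 drops to a single bond, and S5-C8 drops to a single bond. The product is a ring of five atoms: C9, N7, N4, C8 and S5.

As drawn, from left to right, this step is a 1,3-dipolar cycloaddition of a diazo compound to a thiocarbonyl group.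

How high is the saddle point that joins the two molecules? How far does the figure move with the kind of energy quoted, and how far with the level of theory?

The level is ωB97M-V/def2-TZVP//B3LYP-D3(BJ)/def2-SVP in the gas phase and the energies are given in electronic energy, unless something else is named; a barrier is counted from the separated molecules. On this footing the calculation assigns the step a barrier in electronic energy above the separated molecules at ωB97M-V/def2-TZVP//B3LYP-D3(BJ)/def2-SVP in the gas phase that comes to 7.2 kcal/mol.

Now the kinds of energy, one at a time, for this one saddle point. The first stop on the road is a barrier in electronic energy with zero-point energy above the separated molecules at ωB97M-V/def2-TZVP//B3LYP-D3(BJ)/def2-SVP in the gas phase that comes to 8.5 kcal/mol. The enthalpy of activation is the heat content of the saddle point minus that of the separated molecules, with the vibrational and thermal terms included at constant pressure. For this quantity the calculation has a barrier in enthalpy above the separated molecules at ωB97M-V/def2-TZVP//B3LYP-D3(BJ)/def2-SVP in the gas phase that comes to 7.8 kcal/mol. The free energy is the next kind, and with all modes harmonic the step shows a barrier in free energy (harmonic, 1 atm) above the separated molecules at ωB97M-V/def2-TZVP//B3LYP-D3(BJ)/def2-SVP in the gas phase that comes to 22.2 kcal/mol. Another treatment of the low modes brings a barrier in free energy (low modes after Grimme, 1 atm) above the separated molecules at ωB97M-V/def2-TZVP//B3LYP-D3(BJ)/def2-SVP in the gas phase that comes to 22.3 kcal/mol. The standard state is the remaining choice. With harmonic modes, its change brings a barrier in free energy (harmonic, 1 M) above the separated molecules at ωB97M-V/def2-TZVP//B3LYP-D3(BJ)/def2-SVP in the gas phase that comes to 20.3 kcal/mol. With the other treatment of the low modes, the same change brings a barrier in free energy (low modes after Grimme, 1 M) above the separated molecules at ωB97M-V/def2-TZVP//B3LYP-D3(BJ)/def2-SVP in the gas phase that comes to 20.4 kcal/mol.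

What happens when the geometries stay as they are and the level of theory is exchanged? With the saddle point and the minima on both sides kept as optimised at B3LYP-D3(BJ)/def2-SVP, the barrier in electronic energy above the separated molecules in the gas phase comes to 3.0 kcal/mol at B3LYP-D3(BJ)/def2-SVP, 5.4 kcal/mol at M06-2X/6-31G(d), 9.0 kcal/mol at ωB97X-D/6-311+G(d,p) and 7.2 kcal/mol at ωB97M-V/def2-TZVP. Two of these values can be set directly beside the value from the level of the geometries. Set against B3LYP-D3(BJ)/def2-SVP, M06-2X/6-31G(d)//B3LYP-D3(BJ)/def2-SVP raises the barrier, counted from the separated molecules, by 2.4 kcal/mol, both in electronic energy in the gas phase. In the same way, set against B3LYP-D3(BJ)/def2-SVP, ωB97X-D/6-311+G(d,p)//B3LYP-D3(BJ)/def2-SVP raises the barrier, counted from the separated molecules, by 6.0 kcal/mol, both in electronic energy in the gas phase.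

Where does the step lead? The step has a reaction energy in electronic energy between the minima at the two ends of the path at B3LYP-D3(BJ)/def2-SVP in the gas phase that comes to -16.6 kcal/mol. The path shows a reaction energy in electronic energy between the minima at the two ends of the path at ωB97M-V/def2-TZVP//B3LYP-D3(BJ)/def2-SVP in the gas phase that comes to -25.0 kcal/mol.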